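A: Seeing `Fc1c(F)c(F)c(-[c:6]2[n:9][n:7][n:8](-c3ccccc3)[n:2]2)c(F)c1F>>Fc1c(F)c(F)c([C:6]#[N+:2][N-:8]c2ccccc2)c(F)c1F.[N:9]#[N:7]`, the forecaster thought of one ring that would come apart in a single event. As drawn, from left to right, this step is a loss of dinitrogen from a 2,5-disubstituted tetrazole to a nitrile imine.

B: What do the drawings themselves show?

A: A five-membered ring of C6, N9, N7, N8 and N2. C6 carries the pentafluorophenyl ring, and N8 carries the plain phenyl ring. On the right, N9 and N7 leave as dinitrogen, and C6, N2 and N8 stay joined in a chain between the two aryl groups.

B: Which bonds have to go?

A: Two break: C6-N9 and N8-N7. N7-N9 ends as the triple bond of dinitrogen, and C6-N2 is drawn as a triple bond in the product.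

B: What cost did the forecaster see in that?

A: The forecaster reasoned that the ring would give up its stabilisation while two strong bonds were partly cleaved. It expected the incipient triple bond of dinitrogen to pay back only part of that. The forecaster judged that this fragmentation would be thermally demanding.

B: And the substituents?

A: The forecaster thought the fluorinated aryl group would ease the nitrile carbon a little and the phenyl group would spread the charge on its nitrogen. It expected both to trim the barrier slightly. It expected entropy to help the transition state a little as well.

B: Which of the two bonds should stretch the further at the saddle point?

A: The forecaster reasoned that carbon was the softer partner and, mistakenly, that the carbon-nitrogen bond was the weaker one, though a nitrogen-nitrogen bond is generally the weaker of the two. It expected C6-N9 to lead and N8-N7 to lag.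

B: And the position of the saddle point along the path?

A: The forecaster assumed a close to neutral enthalpy change. It judged that the bonds would be well broken and the dinitrogen nearly formed by then. It concluded that the transition state would be central.

B: What does the calculation say on the height?

A: What follows is free energy (low modes after Grimme, 1 atm) at ωB97M-V/def2-TZVP on geometries from B3LYP-D3(BJ)/def2-SVP in the gas phase wherever nothing else is named, with each barrier counted from the minimum at the reactant end of the path. By bond order is meant the Wiberg bond order in the IAO basis, by charge the IAO charge, at B3LYP-D3(BJ)/def2-SVP. In the calculation, keeping the structures of the saddle point and of the minima on both sides as B3LYP-D3(BJ)/def2-SVP gave them, the barrier in free energy (low modes after Grimme, 1 atm) above the minimum at the reactant end of the path in the gas phase is 33.2 kcal/mol at B3LYP-D3(BJ)/def2-SVP, 43.5 kcal/mol at M06-2X/6-31G(d), 41.2 kcal/mol at M06-2X/def2-TZVP, 39.9 kcal/mol at PBE0-D3(BJ)/def2-TZVP and 42.6 kcal/mol at ωB97M-V/def2-TZVP. The blind forecast of 38.0 kcal/mol for the barrier in free energy (low modes after Grimme, 1 atm) above the minimum at the reactant end of the path at ωB97M-V/def2-TZVP//B3LYP-D3(BJ)/def2-SVP in the gas phase came out 4.6 kcal/mol too low.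

B: And the two ends of the path?

A: The step carries a reaction energy in free energy (low modes after Grimme, 1 atm) between the minima at the two ends of the path at ωB97M-V/def2-TZVP//B3LYP-D3(BJ)/def2-SVP in the gas phase that comes to 12.5 kcal/mol. At this level, and in free energy, the step lies further uphill than the close to neutral change that the forecaster assumed for the enthalpy.

B: Now the geometry. What kind of point is the saddle?

A: It has a single imaginary frequency of 433i cm-1. The optimised ring has C6-N9 at 1.36 Å at the reactant end of the path, and the saddle point has C6-N9 at 1.77 Å at the transition state. The forecast of 2.05 Å for C6-N9 came out 0.28 Å too long.

B: The nitrogen-nitrogen bond?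

A: The ring has N8-N7 at 1.33 Å at the reactant end of the path, and the saddle point has N8-N7 at 2.23 Å at the transition state. For this second bond, the forecast of 1.85 Å for N8-N7 came out 0.38 Å too short.

B: What does the motion across the saddle look like?

A: In that motion, of the stretching of the two breaking bonds in the imaginary mode, C6-N9 makes up 91%. Along the path C6-N9 lags behind N8-N7, and the path runs in two stages through a single transition state, with no minimum between them.

B: Where does the charge sit?

A: N8 starts the path with a charge of 0.16 e on N8 at the reactant end of the path, and then comes a charge of -0.15 e on N8 at the transition state. N9 starts with a charge of -0.19 e on N9 at the reactant end of the path, and then comes a charge of -0.02 e on N9 at the transition state.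

B: What about the bonding itself?

A: The saddle point shows a bond order of 0.54 for C6-N9 and a bond order of 0.28 for N8-N7. The bonds that stay carry a bond order of 1.77 for C6-N2 and a bond order of 2.55 for N7-N9.

B: How far along the path does that put each breaking bond?

A: C6-N9 stands at 59% of its change in bond order, and N8-N7 stands at 78% of its change in bond order. The forecast that C6-N9 would lead and N8-N7 would lag does not hold. On average the two breaking bonds stand at 69% of their change in bond order. The blind forecast that the transition state would be central does not hold: the transition state is late.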